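`CC(C)/[CH:6]=[S+:5]/[O-:1].CC(C)(C)[C:9]#[CH:8]`

I start with what stays put. Both reactions use the same partner, `CC(C)/[CH:6]=[S+:5]/[O-:1]`. Its chain runs from C6, which carries a hydrogen and an isopropyl group, through S5 to O1. S5 has a formal positive charge and O1 a formal negative one. Both reactions also use a terminal alkyne, with a hydrogen on C8 and a triple bond to C9. Both end in a ring of five atoms: C6, S5, O1, C9 and C8. I count two new bonds, C6-C8 and O1-C9. C6-S5 drops to a single bond. The triple bond of the alkyne ends as the ring's double bond.

Now the one change. It is the group on C9: tert-butyl in `[CH:8]#[C:9]C(C)(C)C`, 4-fluorophenyl in `[CH:8]#[C:9]c1ccc(F)cc1`. C9 is one end of the new bond O1-C9, so the group stands directly on a reacting atom. That gives me three questions. How high is each barrier? What happens at O1-C9? Does anything reach C6-C8, at the other end of the alkyne?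

I need an energy convention for the barriers. What follows is electronic energy at ωB97M-V/def2-TZVP on geometries from B3LYP-D3(BJ)/def2-SVP in the gas phase wherever nothing else is named, with each barrier counted from the separated molecules. I put the two groups side by side on C9, and going from the tert-butyl member to the 4-fluorophenyl member raises the barrier in electronic energy above the separated molecules at ωB97M-V/def2-TZVP//B3LYP-D3(BJ)/def2-SVP in the gas phase by 1.3 kcal/mol, from 19.9 kcal/mol to 21.2 kcal/mol.

Now I go to the transition states. Charges are IAO charges and bond orders are Wiberg bond orders in the IAO basis, at B3LYP-D3(BJ)/def2-SVP. The group stands on C9. My next bond is O1-C9. How long is it in each member? O1-C9 at the transition state of the tert-butyl member, 2.39 Å, is shorter than that bond at the transition state of the 4-fluorophenyl member, 2.62 Å.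

Then the other end of the alkyne. C8 carries a hydrogen in both members. What is the length of the other new bond? C6-C8 at the transition state of the 4-fluorophenyl member, 2.02 Å, is shorter than that bond at the transition state of the tert-butyl member, 2.12 Å.

Which of the two new bonds has come further within each member? I take them one at a time. At the transition state of the tert-butyl member, C6-C8 is further along than O1-C9. Turning to the other member, at the transition state of the 4-fluorophenyl member, C6-C8 is further along than O1-C9. Where do the two saddle points stand on the path? The transition state is early in both members.

Now the charges, starting at C8. The charge on C8 at the transition state of the 4-fluorophenyl member, -0.23 e, is more positive than that at the transition state of the tert-butyl member, -0.26 e. I move across to C9, the atom that bears the group. The tert-butyl structure has C9 with a charge of 0.05 e at the transition state of the tert-butyl member. The 4-fluorophenyl structure has C9 with a charge of 0.03 e at the transition state of the 4-fluorophenyl member. What about C6 and O1? The two members are about the same in the charge on C6 and the charge on O1, all at the transition state.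

I follow each step to its closed ring. The calculation gives a reaction energy of -55.2 kcal/mol in electronic energy between the separate, relaxed molecules of the two sides at ωB97M-V/def2-TZVP//B3LYP-D3(BJ)/def2-SVP in the gas phase for the tert-butyl member. Beside it stands a reaction energy of -54.2 kcal/mol in electronic energy between the separate, relaxed molecules of the two sides at ωB97M-V/def2-TZVP//B3LYP-D3(BJ)/def2-SVP in the gas phase for the 4-fluorophenyl member.

I have one more pair of barriers to place. The barrier in electronic energy above the separated molecules at B3LYP-D3(BJ)/def2-SVP in the gas phase for the tert-butyl member, 8.5 kcal/mol, and that for the 4-fluorophenyl member, 9.3 kcal/mol, are about the same.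

Does the O1-C9 distance at the transition state go along with the barrier here?

In this pair the lower barrier in electronic energy above the separated molecules at ωB97M-V/def2-TZVP//B3LYP-D3(BJ)/def2-SVP in the gas phase goes with the shorter O1-C9 distance at the transition state.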